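Student: When the two molecules in `COC(=O)[C:7](C)=[N+:3]=[N-:8].C1CC1[N:2]=[CH2:5]>>COC(=O)[C@:7]1(C)[N:3]=[N:8][N:2](C2CC2)[CH2:5]1` meet, which bonds change, and how high is the climb?

Tutor: We begin with the frontier orbitals of the two molecules. Partner A is `COC(=O)[C:7](C)=[N+:3]=[N-:8]`, which bears N3, C7 and N8, and partner B is `[CH2:5]=[N:2]C1CC1`, which bears N2 and C5. Partner A has the HOMO of partner A at -6.4 eV at B3LYP-D3(BJ)/def2-SVP and the LUMO of partner A at -1.8 eV at B3LYP-D3(BJ)/def2-SVP. Partner B has the HOMO of partner B at -7.0 eV at B3LYP-D3(BJ)/def2-SVP and the LUMO of partner B at -0.3 eV at B3LYP-D3(BJ)/def2-SVP. Which pairing of a filled orbital with an empty one lies closer? The gap from the HOMO of partner A to the LUMO of partner B at B3LYP-D3(BJ)/def2-SVP, 6.1 eV, is larger than the gap from the HOMO of partner B to the LUMO of partner A at B3LYP-D3(BJ)/def2-SVP, 5.2 eV.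

The step drawn here, read from left to right, is a 1,3-dipolar cycloaddition of a diazo compound to an imine.

Now look at the drawing. C7 carries a methyl group and the ester group, and it is joined to N3, which is joined to the end nitrogen N8. In partner B, N2 carries the cyclopropyl ring and is double-bonded to C5, a methylene end. Two bonds form, C7-C5 and N8-N2, and a ring of five atoms closes through C7, N3, N8, N2 and C5. C7-N3 drops to a single bond, and so does C5-N2.

What happens at the saddle point between the two ends? It has a single imaginary frequency of 487i cm-1. How long are the new bonds there? The optimised structure has 2.05 Å for C7-C5 and 2.12 Å for N8-N2 at the transition state. The far end of the path has a C7-C5 distance of 1.54 Å at the product end of the path and an N8-N2 distance of 1.35 Å.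

Which of the two new bonds has come further? Bond orders are Wiberg bond orders in the IAO basis and charges are IAO charges, at B3LYP-D3(BJ)/def2-SVP. At the saddle point we find a C7-C5 bond order of 0.47 at the transition state and an N8-N2 bond order of 0.35. C7-C5 has covered 48% of the way to its product bond order, and N8-N2 has covered 30% of the way to its product bond order. C7-C5 is further along than N8-N2 at the transition state. The bonds already drawn in the partners stand at a C7-N3 bond order of 1.12 at the transition state, a C5-N2 bond order of 1.48 and an N3-N8 bond order of 2.31.

Where does this point lie between reactants and product? On average the two forming bonds stand at 39% of their change in bond order, and this is an early transition state. Along the path the bonds change in one stage.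

How high is the barrier, then? Unless something else is named, an energy here is a free energy (low modes after Grimme, 1 atm) at ωB97M-V/def2-TZVP on geometries from B3LYP-D3(BJ)/def2-SVP in the gas phase and a barrier is counted from the separated molecules. The calculation gives a barrier of 35.7 kcal/mol in free energy (low modes after Grimme, 1 atm) above the separated molecules at ωB97M-V/def2-TZVP//B3LYP-D3(BJ)/def2-SVP in the gas phase.

What does it cost, in electronic energy, to bend each partner into shape? The electronic distortion energy of partner A at B3LYP-D3(BJ)/def2-SVP in the gas phase, 27.6 kcal/mol, is larger than that of partner B, 10.2 kcal/mol. The 27.6 kcal/mol of electronic energy to distort partner A, the 10.2 kcal/mol of electronic energy to distort partner B and the electronic interaction energy of -19.5 kcal/mol between them add up to the barrier of 18.3 kcal/mol in electronic energy above the separated molecules at B3LYP-D3(BJ)/def2-SVP in the gas phase.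

And where does the step end? Its two sides are separated by a reaction energy of -6.0 kcal/mol in free energy (low modes after Grimme, 1 atm) between the separate, relaxed molecules of the two sides at ωB97M-V/def2-TZVP//B3LYP-D3(BJ)/def2-SVP in the gas phase.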